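Notes to self on the ethane-loss step between `CC(N)=O` and `CCC(C)(O)O`. Labelled reaction: `N[C:1](=[O:9])[CH3:11].C[CH2:3][C:6](C)(O)[OH:8]>>C[C:6](O)=[O:8].C[CH3:3].N[C:1]([OH:9])=[CH2:11]`.

Start with what sits where. In the amide, C1 carries an amino group, the carbonyl oxygen O9 and the methyl carbon C11, and H11 is one of the hydrogens on C11. In the diol, C6 carries a methyl group, two hydroxyl groups and the ethyl group. C3 is the methylene carbon of that ethyl group, and its only other heavy neighbour is a methyl carbon. O8 is one of the hydroxyl oxygens on C6, and it bears H8.

Now the bookkeeping. C6-C3 breaks, C11-H11 breaks and O8-H8 breaks. C3-H11 forms and H8-O9 forms. In the drawn structures C11-C1 rises to a double bond, C1-O9 drops to a single bond, and C6-O8 rises to a double bond. The products are `CC(=O)O`, `CC` and `C=C(N)O`. At the transition state the reacting atoms form a ring of eight atoms.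

What would one expect from the structures alone? The forecaster reasoned that the ethyl group is a poor leaving fragment, that C3 has nothing to steady negative charge, and that the amide methyl group is a reluctant hydrogen donor, so it expected a high barrier. The forecaster thought that C6-C3 must loosen before C3 can accept hydrogen, so the carbon-carbon cleavage was expected to come ahead of the C11-H11 transfer. The oxygen-to-oxygen proton shift was thought to be easy and was expected to trail as a separate later phase. From that ordering the forecaster concluded that the transition state would be late, and that the path would run in two stages through its single transition state.

Conventions before any number. For energies, what follows is electronic energy at B3LYP-D3(BJ)/def2-SVP in the gas phase wherever nothing else is named, with each barrier counted from the complex of the two partners. For the bonding measures, by bond order is meant the Wiberg bond order in the IAO basis, by charge the IAO charge.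

Reactant end of the path, looking at the ethyl carbon, the two hydrogens and their partners: at 1% of the stretch of the path in which the bonds change the electronic energy at B3LYP-D3(BJ)/def2-SVP in the gas phase is 32.1 kcal/mol above the complex of the two partners, with C3-H11 at 1.95 Å (bond order 0.02), H8-O9 at 1.69 Å (0.11), C11-H11 at 1.08 Å (0.89), O8-H8 at 0.98 Å (0.76), C6-C3 at 1.84 Å (0.84).

Next thing to locate is the top. In the calculation the transition state comes at 61% of the stretch of the path in which the bonds change. Concerning its character, the blind forecast that the transition state would be late does not hold: judged by how far the bond changes have come, the transition state is central.

How high is it? The path's own summit is a barrier in electronic energy above the complex of the two partners at B3LYP-D3(BJ)/def2-SVP in the gas phase that comes to 71.0 kcal/mol. The single-point check on the same geometry yields a barrier in electronic energy above the complex of the two partners at ωB97M-V/def2-TZVP//B3LYP-D3(BJ)/def2-SVP in the gas phase that comes to 81.9 kcal/mol. The blind forecast of 52.0 kcal/mol for the barrier in electronic energy above the complex of the two partners at B3LYP-D3(BJ)/def2-SVP in the gas phase was 19.0 kcal/mol too low.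

Now the sequence of the bond changes. For the carbon-carbon bond, C6-C3 is half changed at 51% of the stretch of the path in which the bonds change. For the hydrogen on its way from the amide methyl group, C11-H11 is half changed at 62% of that stretch, and along the path C11-H11 and C3-H11 change together. On these two cleavages, the blind forecast that C6-C3 would change before C11-H11 along the path has the numbers leaning in its favour: they put C6-C3 ahead, though not by enough on every measure for a firm call.

The proton between the two oxygens is the remaining item: O8-H8 is half changed at 80% of the stretch of the path in which the bonds change, and along the path O8-H8 and H8-O9 change together. Set against the carbon-carbon bond, along the path C6-C3 changes before O8-H8. As to how many phases the path has, the blind forecast that the path would run in two stages does not hold: the path runs in one stage.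

Product end, with the same five distances to check, especially where H8 and H11 now sit: at 98% of the stretch of the path in which the bonds change the electronic energy at B3LYP-D3(BJ)/def2-SVP in the gas phase is 32.3 kcal/mol above the complex of the two partners, with C3-H11 at 1.10 Å (bond order 0.90), H8-O9 at 1.01 Å (0.69), C11-H11 at 2.03 Å (0.04), O8-H8 at 1.55 Å (0.17), C6-C3 at 2.67 Å (0.01).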